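`C[CH2:4][OH:3].Clc1ccccc1[C:5](C1CC1)=[O:9]>>C[CH:4]=[O:3].Clc1ccccc1[C@@H:5](C1CC1)[OH:9]`

`C[CH2:4][OH:3].C1CC1[C:5](C1CC1)=[O:9]>>C[CH:4]=[O:3].C1CC1[CH:5](C1CC1)[OH:9]`

Each of the two reactions drawn here, read from left to right, is an uncatalysed transfer of two hydrogens from an alcohol to a carbonyl group.

The single change between the two structures lies on C5, the carbonyl carbon of the ketone: the 2-chlorophenyl member carries a 2-chlorophenyl group there, and the cyclopropyl member carries a cyclopropyl ring in its place. The changed group is bonded directly to C5, an atom that gains a new bond, H4-C5, in the reaction. In the 2-chlorophenyl group, chlorine stands on the ring carbon adjacent to the one bonded to C5. Each ketone also holds an unchanged cyclopropyl ring on C5. The 2-chlorophenyl member thus starts from cyclopropyl 2-chlorophenyl ketone, and the cyclopropyl member from dicyclopropyl ketone. The partner in both members is ethanol, whose C4 bears a methyl group, H4 and O3, and whose O3 bears H3. The same bonds change in both members: H4-C5 and H3-O9 form, and H4-C4 and O3-H3 break. C4-O3 rises to a double bond, and C5-O9 drops to a single bond. Ethanol becomes acetaldehyde, and each ketone becomes a secondary alcohol with the former H4 on C5 and the former H3 on O9. In the 2-chlorophenyl member, C5 of the alcohol is a stereocentre, drawn as one enantiomer. In the cyclopropyl member, C5 of the alcohol, dicyclopropylmethanol, bears two identical rings and is no stereocentre.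

No structure is optimised anew in the solvent model: the geometries are the gas-phase ones; electronic energy and the level B3LYP-D3(BJ)/def2-SVP apply to every barrier here; a barrier means, for both members, the height above the separated molecules; a gap is called only where it is larger than 1.0 kcal/mol.

For the 2-chlorophenyl member the barrier in the gas phase is 17.8 kcal/mol, for the cyclopropyl member it is 22.9 kcal/mol, a gap of 5.1 kcal/mol with the 2-chlorophenyl member as the lower.

In a conductor-like polarizable continuum model of acetonitrile one finds a barrier of 21.1 kcal/mol for the 2-chlorophenyl member and of 25.6 kcal/mol for the cyclopropyl member: the two lie 4.5 kcal/mol apart, and the 2-chlorophenyl member has the lower barrier.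

With the change of medium the 2-chlorophenyl member's barrier moves by +3.3 kcal/mol and the cyclopropyl member's by +2.7 kcal/mol; the gap between the two, counted as the cyclopropyl member's barrier less the 2-chlorophenyl member's, changes from +5.1 kcal/mol to +4.5 kcal/mol, by 0.6 kcal/mol.

For the 271 pairs counted in this class, which 267 reactions make up, a gap moves by 0.4 kcal/mol in the median where a barrier moves by 2.4 kcal/mol (sizes alone), and by 0.9 kcal/mol or less in eight pairs of ten; of the 163 pairs whose gap is called in the gas phase, the order in the conductor-like model of acetonitrile is the same in 133, the reverse in none and too close to call in 30; this pair is one of those counted.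

With a further pair of the class in view, take the gap in the gas phase as the estimate of the gap in the conductor-like model of acetonitrile, usually to within 0.9 kcal/mol; a single barrier is another matter: its median move, 2.4 kcal/mol, is at least twice the gap's, 0.4 kcal/mol; none of these numbers says how accurate the continuum model is.

This pair's gap moves by 0.6 kcal/mol, within the allowance of 0.9 kcal/mol; the order of the two holds, with the 2-chlorophenyl member the lower in the gas phase as in the conductor-like model of acetonitrile.

How often such an estimate holds was counted on some computed cases of the class; for further cases it may hold less often.

B3LYP-D3(BJ)/def2-SVP puts the gas-phase barriers too low: on the same geometries ωB97M-V/def2-TZVP gives 27.3 kcal/mol for the 2-chlorophenyl member and 31.7 kcal/mol for the cyclopropyl member.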